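`C[N+:1](=[CH2:2])[C-:9](C#N)[C:6](C)=[O:5]>>C[N:1]1[CH2:2][O:5][C:6](C)=[C:9]1C#N`

`C[N+:1](=[CH2:2])[C-:9](C#N)[CH:6]=[O:5]>>C[N:1]1[CH2:2][O:5][CH:6]=[C:9]1C#N`

Taken from left to right as drawn, each of the two reactions is a ring closure of an acyl azomethine ylide to a 4-oxazoline.

The single change between the two structures is the group on C6: a methyl group in the methyl member, a hydrogen atom in the hydrogen member. On the left-hand side of each reaction stands an open chain. N1 carries the positive charge, a methyl group and a double bond to the methylene carbon C2. N1 is also bonded to C9, which carries the negative charge and the cyano group. C9 is bonded to the carbonyl carbon C6, and C6 is double-bonded to O5. The right-hand side of each reaction is an uncharged five-membered ring. The new bond is C2-O5, and it closes the ring through N1, C2, O5, C6 and C9. N1-C2 and C6-O5 each drop to a single bond, and C9-C6 rises to a double bond. The changed group sits directly on C6, on both sides, and C6 is an atom whose bonds change.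

Both reaction energies are defined alike: the difference between the reactant and the product, each at its lowest located minimum, with the left-hand side subtracted; lower means more negative or less positive, and a lower member is named only where the two differ by more than 1.0 kcal/mol; the same structures, those optimised at B3LYP-D3(BJ)/def2-SVP, are used at both levels; the four reaction energies are electronic energies, computed for the gas phase.

The methyl member's reaction energy at B3LYP-D3(BJ)/def2-SVP amounts to -3.0 kcal/mol, the hydrogen member's to -0.3 kcal/mol: the methyl member is lower in reaction energy by 2.7 kcal/mol.

Taken at B3LYP-D3(BJ)/def2-TZVP, the reaction energy is -2.5 kcal/mol in the methyl member's case and 0.0 kcal/mol in the hydrogen member's: the methyl member is lower in reaction energy by 2.5 kcal/mol.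

The hydrogen member's reaction energy less the methyl member's equals the energy of an exchange on paper, in which the hydrogen member's reaction runs forwards and the methyl member's backwards.

The shifts from B3LYP-D3(BJ)/def2-SVP to B3LYP-D3(BJ)/def2-TZVP are +0.5 kcal/mol (the methyl member) and +0.3 kcal/mol (the hydrogen member); that takes the difference from +2.7 kcal/mol to +2.5 kcal/mol: a change of 0.2 kcal/mol.

From 33 reactions of this class 30 pairs were formed and counted: a reaction energy shifts by 0.3 kcal/mol in the median, a difference by 0.2 kcal/mol (sizes only); eight in ten differences change by 0.5 kcal/mol at most; 23 pairs can be ranked at B3LYP-D3(BJ)/def2-SVP, and at B3LYP-D3(BJ)/def2-TZVP the ranking is unchanged in 22, reversed in none and lost, as too close, in 1; this pair was itself counted for the class.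

In the case of one more pair from this class, the difference at B3LYP-D3(BJ)/def2-SVP is kept as the estimate at B3LYP-D3(BJ)/def2-TZVP, with 0.5 kcal/mol either way covering eight cases out of ten; the ranking is kept in 22 of 23 ranked pairs; single reaction energies are shifted more, but less than twice as much: 0.3 kcal/mol against 0.2 kcal/mol in the median; the counts compare one setting with the other and give no verdict on either level.

The rule, applied to this pair, misses by 0.2 kcal/mol, within the 0.5 kcal/mol allowed; the methyl member stays the lower member, at B3LYP-D3(BJ)/def2-SVP and at B3LYP-D3(BJ)/def2-TZVP.

How often such an estimate holds was counted on some computed cases of the class; for further cases it may hold less often.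

On the same geometries the more reliable ωB97M-V/def2-TZVP gives reaction energies of -9.5 kcal/mol for the methyl member and -7.3 kcal/mol for the hydrogen member.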